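`[H]/[N:2]=[C:9](\O)[CH2:6]/[C:8](C)=N\C`

A hydroxyl group on C9, one hydrogen on N2, two hydrogens on C6 and a methyl group on C8 stand on the reacting atoms of the step `[H]/[N:2]=[C:9](\O)[CH2:6]/[C:8](C)=N\C>>C/N=[C:8](/C)[NH:2][C:9](O)=[CH2:6]`. The steps of its class are taken from two public data sets and computed anew: those in which the same pattern of bonds between the same elements forms, breaks and changes in order. The reactant `[H]/[N:2]=[C:9](\O)[CH2:6]/[C:8](C)=N\C` is an open chain: N2 is doubly bonded to C9, C9 is singly bonded to the methylene carbon C6, and C6 is singly bonded to C8. C8 also carries a double bond to a second nitrogen, which bears a methyl group and whose own bonds stay as drawn on both sides of the step. The end at C9 is the imidic acid form of an amide, the end at C8 an imine, and the methylene carbon C6 stands between them. In this step one bond breaks and one forms: C8-C6 breaks and N2-C8 forms. C8 exchanges C6 for N2 as its partner, and its methyl group and the second nitrogen stay on it. C9-C6 rises to a double bond, and N2-C9 drops to a single bond. At the saddle point the reacting atoms N2, C9, C6 and C8 form a ring of four atoms. No hydrogen changes its atom as drawn. In the product `[CH2:6]=[C:9](O)[NH:2]/[C:8](C)=N\C`, again an open chain, C6 is a terminal methylene end on C9, C9 bears the hydroxyl group and N2, N2 links C9 to C8 and keeps its hydrogen, and C8 is the central carbon of an amidine unit. Barriers from the minimum at the reactant end of the path, in electronic energy, in the gas phase, on geometries optimised at B3LYP-D3(BJ)/def2-SVP. The barrier of this step: 61.3 kcal/mol at M06-2X/def2-TZVP; 61.4 kcal/mol at ωB97M-V/def2-TZVP; the move, +0.1 kcal/mol. Of its class 282 steps are computed alike: for them that move has a median of -0.1 kcal/mol, and eight of ten lie between -0.8 kcal/mol and +1.0 kcal/mol: this step lies inside that span. A small median move, -0.1 kcal/mol: what counts on a next step of this class computed alike is the allowance, 1.1 kcal/mol around the barrier at M06-2X/def2-TZVP with the median added: it held in eight of ten or more of these steps. This step's own sum, 61.2 kcal/mol, misses its barrier at ωB97M-V/def2-TZVP by 0.2 kcal/mol: within the allowance; with nothing added the two barriers lie 0.1 kcal/mol apart; this step is itself among the 282 steps counted.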